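`C=C/[CH:2]=[N+:5](\C)[CH2-:9].Cl[C:8]#[CH:6]>>C=C[C@@H:2]1[N:5](C)[CH2:9][CH:6]=[C:8]1Cl`

`C=C/[CH:2]=[N+:5](\C)[CH2-:9].CO[C:8]#[CH:6]>>C=C[C@H:2]1[N:5](C)[CH2:9][CH:6]=[C:8]1OC`

The two reactions shown share their class: either one, taken from left to right as drawn, is a 1,3-dipolar cycloaddition of an azomethine ylide to an alkyne.

The chloro member and the methoxy member have the same azomethine ylide on the left-hand side, with a vinyl group on C2, a double bond from C2 to the positively charged N5, and a negatively charged methylene carbon C9 on N5. Its partner in each case is an alkyne, with a triple bond between C8 and C6 and a hydrogen on C6. The right-hand side of each reaction is one molecule, a five-membered ring of C2, N5, C9, C6 and C8. It has two bonds that the left-hand side lacks: C2-C8 forms and C9-C6 forms. C2-N5 drops to a single bond, C8-C6 drops to a double bond, and the formal charges on N5 and C9 are gone. The one group that is changed sits on C8: the chloro member carries a chlorine atom there, the methoxy member a methoxy group joined through its oxygen. On the left-hand side that group stands directly on an alkyne carbon whose bonds change; on the right-hand side it stands on that same atom, now a ring carbon bonded to C2 and double-bonded to C6.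

Gas phase and electronic energy are common to the four reaction energies; at neither level is a structure relaxed again: reactants and products stand as optimised at B3LYP-D3(BJ)/def2-SVP; both reaction energies are defined alike: the difference between the separate, relaxed molecules of the two sides, with the left-hand side subtracted; a difference of 1.0 kcal/mol or less is too close to call; above that, the lower reaction energy is the more negative or less positive one.

The reaction energies at B3LYP-D3(BJ)/def2-SVP are -85.2 kcal/mol (the chloro member) and -87.7 kcal/mol (the methoxy member), so that the methoxy member lies 2.5 kcal/mol lower.

The chloro member's reaction energy at ωB97M-V/def2-TZVP amounts to -91.2 kcal/mol, the methoxy member's to -93.7 kcal/mol: the methoxy member is lower in reaction energy by 2.5 kcal/mol.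

Run the methoxy member's reaction forwards and the chloro member's backwards, on paper: the energy of that exchange is the methoxy member's reaction energy less the chloro member's.

The chloro member's reaction energy shifts by -6.0 kcal/mol between B3LYP-D3(BJ)/def2-SVP and ωB97M-V/def2-TZVP; the methoxy member's shifts by -6.0 kcal/mol; the difference is -2.5 kcal/mol both times: unchanged to the tenth.

The count for this class covers 876 pairs built from 582 reactions: a reaction energy shifts by 3.6 kcal/mol in the median, a difference by 0.9 kcal/mol (sizes only); eight in ten differences change by 2.0 kcal/mol at most; ranking is possible at B3LYP-D3(BJ)/def2-SVP for 763 pairs: at ωB97M-V/def2-TZVP the ranking comes out the same in 737, opposite in 1, too close to call in 25; this pair is one of the pairs counted for the class.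

If a further pair from the class is to be judged, the difference at B3LYP-D3(BJ)/def2-SVP serves as the estimate at ωB97M-V/def2-TZVP, to within 2.0 kcal/mol eight times out of ten; the lower member stays the lower in 737 of 763 pairs that can be ranked; a difference changes by 0.9 kcal/mol in the median, a reaction energy on its own shifts by 3.6 kcal/mol: at least twice as much; agreement between the two settings is counted; the accuracy of either level is a separate matter.

The rule holds exactly here: the difference is the same to the tenth at both settings; the methoxy member stays the lower member, at B3LYP-D3(BJ)/def2-SVP and at ωB97M-V/def2-TZVP.

How often such an estimate holds was counted on some computed cases of the class; for further cases it may hold less often.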